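Notes for later, reading the structures first. On the left of `C/[N:5]=[C:2](\C1CCC1)[O:4][C:9](C)=O>>C[N:5]([C:2](C1CCC1)=[O:4])[C:9](C)=O`, C2 bears a cyclobutyl ring, N5 bears a methyl group, and O4 bears an acetyl group whose carbonyl carbon is C9. C2 is double-bonded to N5 and single-bonded to O4. On the right, C9 is bonded to N5, and C2 is double-bonded to O4. So N5-C9 forms and O4-C9 breaks, while C2-O4 rises to a double bond and C2-N5 drops to a single bond.

The step drawn here, read from left to right, is a Mumm rearrangement.

The forecaster pictured the acetyl carbon bridging N5 and O4 in a tight cyclic arrangement. It reasoned that the ring angles would be compressed and that the acetyl carbon would become tetrahedral-like and lose its carbonyl conjugation. The forecaster assumed that the cyclobutyl group would give no special lowering. It expected a concerted path with a barrier raised by those costs. For the overall energy, the forecaster reasoned that two amide-type carbonyls on one nitrogen should beat the imidate. It argued that the new carbon-oxygen double bond at C2 should be stronger than the lost carbon-nitrogen double bond. The forecaster concluded that the step should run downhill.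

Time for the calculation. Barriers are counted from the reactant at its lowest located minimum; unless something else is named they are given in electronic energy, in the gas phase, at ωB97M-V/def2-TZVP//B3LYP-D3(BJ)/def2-SVP. The calculation gives an 18.6 kcal/mol barrier in electronic energy above the reactant at its lowest located minimum at ωB97M-V/def2-TZVP//B3LYP-D3(BJ)/def2-SVP in the gas phase. The blind forecast of 29.0 kcal/mol for the barrier in electronic energy above the reactant at its lowest located minimum at ωB97M-V/def2-TZVP//B3LYP-D3(BJ)/def2-SVP in the gas phase was 10.4 kcal/mol too high.

Now the ladder of energy kinds, starting from that bare electronic value. Zero-point energy brings a 17.9 kcal/mol barrier in electronic energy with zero-point energy above the reactant at its lowest located minimum at ωB97M-V/def2-TZVP//B3LYP-D3(BJ)/def2-SVP in the gas phase. The next rung is a 17.5 kcal/mol barrier in enthalpy above the reactant at its lowest located minimum at ωB97M-V/def2-TZVP//B3LYP-D3(BJ)/def2-SVP in the gas phase. Free energy comes in as an 18.7 kcal/mol barrier in free energy (harmonic, 1 atm) above the reactant at its lowest located minimum at ωB97M-V/def2-TZVP//B3LYP-D3(BJ)/def2-SVP in the gas phase. The low-mode treatment yields an 18.3 kcal/mol barrier in free energy (low modes after Grimme, 1 atm) above the reactant at its lowest located minimum at ωB97M-V/def2-TZVP//B3LYP-D3(BJ)/def2-SVP in the gas phase.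

For a dissolved species, the standard state of a free energy is the reference concentration at which every species is taken to stand. On the molar reference, the harmonic route has an 18.7 kcal/mol barrier in free energy (harmonic, 1 M) above the reactant at its lowest located minimum at ωB97M-V/def2-TZVP//B3LYP-D3(BJ)/def2-SVP in the gas phase. Its low-mode counterpart is an 18.3 kcal/mol barrier in free energy (low modes after Grimme, 1 M) above the reactant at its lowest located minimum at ωB97M-V/def2-TZVP//B3LYP-D3(BJ)/def2-SVP in the gas phase.

Next, the same structures with other functionals and a bigger basis. The barrier in electronic energy above the reactant at its lowest located minimum in the gas phase, always with the saddle point and the minima on both sides as optimised at B3LYP-D3(BJ)/def2-SVP, comes to 17.2 kcal/mol at B3LYP-D3(BJ)/def2-SVP, 16.9 kcal/mol at B3LYP-D3(BJ)/def2-TZVP, 15.8 kcal/mol at PBE0-D3(BJ)/def2-TZVP, 18.3 kcal/mol at ωB97X-D/def2-TZVP and 18.6 kcal/mol at ωB97M-V/def2-TZVP. Staying with one functional, in electronic energy in the gas phase, the change from B3LYP-D3(BJ)/def2-SVP to B3LYP-D3(BJ)/def2-TZVP//B3LYP-D3(BJ)/def2-SVP moves the barrier, counted from the reactant at its lowest located minimum, by 0.3 kcal/mol, which counts as about the same. Changing the functional too, in electronic energy in the gas phase, the change from B3LYP-D3(BJ)/def2-SVP to PBE0-D3(BJ)/def2-TZVP//B3LYP-D3(BJ)/def2-SVP lowers the barrier, counted from the reactant at its lowest located minimum, by 1.4 kcal/mol. In the same way, in electronic energy in the gas phase, the change from B3LYP-D3(BJ)/def2-SVP to ωB97X-D/def2-TZVP//B3LYP-D3(BJ)/def2-SVP raises the barrier, counted from the reactant at its lowest located minimum, by 1.1 kcal/mol.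

Last, where the step leads. The path ends at a reaction energy of -21.1 kcal/mol in electronic energy between the minima at the two ends of the path at B3LYP-D3(BJ)/def2-SVP in the gas phase. The same minima also give a reaction energy of -19.1 kcal/mol in electronic energy between the minima at the two ends of the path at ωB97M-V/def2-TZVP//B3LYP-D3(BJ)/def2-SVP in the gas phase. The step also carries a reaction energy of -17.9 kcal/mol in electronic energy between the separate, relaxed molecules of the two sides at ωB97M-V/def2-TZVP//B3LYP-D3(BJ)/def2-SVP in the gas phase. The blind forecast of -18.0 kcal/mol for the reaction energy in electronic energy between the separate, relaxed molecules of the two sides at ωB97M-V/def2-TZVP//B3LYP-D3(BJ)/def2-SVP in the gas phase was 0.1 kcal/mol too low, which counts as a hit.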